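Student: When people quote the barrier of this step, `CCOC(=O)/[C:6](=[CH:2]/[CH-:1][N+:8](C)=[CH2:4])[CH3:7]>>CCOC(=O)[C:6](/[CH:2]=[CH:1]\[N:8](C)[CH3:4])=[CH2:7]`, which number do they mean?

Tutor: Let us begin with the bonds. H7-C4 has to form and H7-C7 has to break. H7 starts on C7, the methyl carbon attached to C6, and ends on C4, the methylene carbon bonded to N8. In the drawing, C7-C6 rises to a double bond and C2-C1 rises to a double bond, while C6-C2 drops to a single bond and N8-C4 drops to a single bond. The step drawn here, read from left to right, is a [1,6] shift of hydrogen from a methyl group, cis to the dipole on the far carbon of the vinyl group, to the methylene end of a vinyl azomethine ylide, giving an N-methyl-1-aminodiene.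

That gives us three questions. How high is the saddle point above the reactant end of the path? What becomes of that height from one kind of energy to the next? And what do other levels make of the same geometries?

Unless something else is named, an energy here is an electronic energy at ωB97M-V/def2-TZVP on geometries from B3LYP-D3(BJ)/def2-SVP in the gas phase and a barrier is counted from the minimum at the reactant end of the path. For the saddle point of this hydrogen shift, the calculation finds a barrier of 6.5 kcal/mol at ωB97M-V/def2-TZVP//B3LYP-D3(BJ)/def2-SVP in the gas phase, in electronic energy, above the minimum at the reactant end of the path.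

Now we go through the kinds of energy. Zero-point energy comes in, and the step has a barrier of 4.6 kcal/mol at ωB97M-V/def2-TZVP//B3LYP-D3(BJ)/def2-SVP in the gas phase, in electronic energy with zero-point energy, above the minimum at the reactant end of the path. Seen as a shift, the barrier, counted from the minimum at the reactant end of the path, falls by 1.9 kcal/mol when electronic energy with zero-point energy takes the place of electronic energy at B3LYP-D3(BJ)/def2-SVP in the gas phase. With enthalpy, the same saddle point has a barrier of 4.0 kcal/mol at ωB97M-V/def2-TZVP//B3LYP-D3(BJ)/def2-SVP in the gas phase, in enthalpy, above the minimum at the reactant end of the path. As a shift, the barrier, counted from the minimum at the reactant end of the path, falls by 2.5 kcal/mol when enthalpy takes the place of electronic energy at B3LYP-D3(BJ)/def2-SVP in the gas phase. Free energy is the next kind, and here the step has a barrier of 5.3 kcal/mol at ωB97M-V/def2-TZVP//B3LYP-D3(BJ)/def2-SVP in the gas phase, in free energy (harmonic, 1 atm), above the minimum at the reactant end of the path. Its shift reads the same way: the barrier, counted from the minimum at the reactant end of the path, falls by 1.2 kcal/mol when free energy (harmonic, 1 atm) takes the place of electronic energy at B3LYP-D3(BJ)/def2-SVP in the gas phase.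

The treatment of low modes after Grimme gives each vibration an entropy between that of a harmonic oscillator and that of a free rotor, closer to the rotor the softer the vibration, while zero-point energy and enthalpy stay harmonic. With that treatment, the step has a barrier of 5.2 kcal/mol at ωB97M-V/def2-TZVP//B3LYP-D3(BJ)/def2-SVP in the gas phase, in free energy (low modes after Grimme, 1 atm), above the minimum at the reactant end of the path. The other standard state brings us to a barrier of 5.3 kcal/mol at ωB97M-V/def2-TZVP//B3LYP-D3(BJ)/def2-SVP in the gas phase, in free energy (harmonic, 1 M), above the minimum at the reactant end of the path and a barrier of 5.2 kcal/mol at ωB97M-V/def2-TZVP//B3LYP-D3(BJ)/def2-SVP in the gas phase, in free energy (low modes after Grimme, 1 M), above the minimum at the reactant end of the path.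

Now keep the geometries and change the level. With the saddle point and the minima on both sides kept as optimised at B3LYP-D3(BJ)/def2-SVP, the barrier in electronic energy above the minimum at the reactant end of the path in the gas phase comes to 4.5 kcal/mol at B3LYP-D3(BJ)/def2-SVP, 5.1 kcal/mol at M06-2X/6-31G(d), 6.7 kcal/mol at M06-2X/def2-TZVP, 5.5 kcal/mol at ωB97X-D/6-311+G(d,p) and 6.5 kcal/mol at ωB97M-V/def2-TZVP. Taking the shifts one at a time, with B3LYP-D3(BJ)/def2-SVP as the reference, M06-2X/6-31G(d)//B3LYP-D3(BJ)/def2-SVP moves the barrier, counted from the minimum at the reactant end of the path, by no more than 0.6 kcal/mol, in electronic energy in the gas phase: the two values count as about the same. Then, with B3LYP-D3(BJ)/def2-SVP as the reference, M06-2X/def2-TZVP//B3LYP-D3(BJ)/def2-SVP gives a barrier, counted from the minimum at the reactant end of the path, that is 2.2 kcal/mol higher, in electronic energy in the gas phase. Then, with B3LYP-D3(BJ)/def2-SVP as the reference, ωB97X-D/6-311+G(d,p)//B3LYP-D3(BJ)/def2-SVP moves the barrier, counted from the minimum at the reactant end of the path, by no more than 1.0 kcal/mol, in electronic energy in the gas phase: the two values count as about the same.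

Last, look at where the step leads. The step has a -20.7 kcal/mol reaction energy at ωB97M-V/def2-TZVP//B3LYP-D3(BJ)/def2-SVP in the gas phase, in electronic energy, between the minima at the two ends of the path. It also has a -16.1 kcal/mol reaction energy at B3LYP-D3(BJ)/def2-SVP in the gas phase, in electronic energy, between the minima at the two ends of the path.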